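`CC(C)C[C@@:2]1(C)[CH:9]=[CH:1][CH2:5][S:8]1(=O)=O>>CC(C)C/[C:2](C)=[CH:9]/[CH:1]=[CH2:5].O=[S:8]=O`

`C[C@:2]1(c2ccc(Br)cc2)[CH:9]=[CH:1][CH2:5][S:8]1(=O)=O>>C/[C:2](c1ccc(Br)cc1)=[CH:9]\[CH:1]=[CH2:5].O=[S:8]=O`

The pair shown is made of two reactions of a single class: from left to right as drawn, a cheletropic loss of sulfur dioxide from a 3-sulfolene to a diene each time.

One group is swapped between the two structures: the isobutyl member has an isobutyl group on C2, and the 4-bromophenyl member has a 4-bromophenyl group there. The left-hand side of each reaction is one molecule, a five-membered ring with a sulfone group in it. Going round that ring from the sulfur, S8 is bonded to C2, C2 to C9, C9 to C1 through a double bond, C1 to C5, and C5 back to S8. C2 carries no hydrogen: its two substituents are a methyl group and the swapped group. The right-hand side of each reaction is two separate molecules, an open-chain diene and sulfur dioxide. The diene chain runs C2, C9, C1, C5, and S8 is now the sulfur of sulfur dioxide.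

The bond changes are the same for both members. C2-S8 and C5-S8 break. C2-C9 and C1-C5 each rise to a double bond, and C9-C1 drops to a single bond.

The swapped group stands directly on C2, an atom whose bonds change, on both sides of the reaction. On the left-hand side C2 is the ring carbon bonded to S8; on the right-hand side it is the diene end with the double bond to C9. The isobutyl member attaches through the group's methylene carbon, the 4-bromophenyl member through a carbon of the benzene ring, with the bromine para to that carbon.

Two reaction energies within 1.0 kcal/mol of each other are too close to call; otherwise the more negative one is named as the lower; the four reaction energies are electronic energies, computed at B3LYP-D3(BJ)/def2-SVP; one definition serves both members: right-hand side less left-hand side, taken between the separate, relaxed molecules of the two sides; in the solvent model no structure is relaxed again: reactants and products stand as optimised in the gas phase.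

For the reaction energy in the gas phase the calculation returns 9.6 kcal/mol for the isobutyl member and 6.1 kcal/mol for the 4-bromophenyl member; the difference comes to 3.5 kcal/mol, and the lower value belongs to the 4-bromophenyl member.

The isobutyl member has a reaction energy of 12.2 kcal/mol in a conductor-like polarizable continuum model of acetonitrile, the 4-bromophenyl member one of 8.7 kcal/mol; the difference comes to 3.5 kcal/mol, and the lower value belongs to the 4-bromophenyl member.

Run the 4-bromophenyl member's reaction forwards and the isobutyl member's backwards, on paper: the energy of that exchange is the 4-bromophenyl member's reaction energy less the isobutyl member's.

On going from the gas phase to the conductor-like model of acetonitrile the reaction energy of the isobutyl member shifts by +2.6 kcal/mol, the one of the 4-bromophenyl member by +2.6 kcal/mol; the difference is -3.5 kcal/mol both times: unchanged to the tenth.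

From 285 reactions of this class 365 pairs were formed and counted: 0.5 kcal/mol is the median size of a difference's change, 3.2 kcal/mol that of a reaction energy's shift; in eight pairs out of ten the change is 0.9 kcal/mol or less; a lower member can be named in the gas phase in 269 pairs: in the conductor-like model of acetonitrile the same member is lower in 258, the other in none, and the call is too close in 11; this pair is part of that count.

On a further pair from this class, take the difference as it stands in the gas phase and use that value in the conductor-like model of acetonitrile: eight pairs out of ten stay within 0.9 kcal/mol; of the 269 ranked pairs the ranking survives in 258; the 0.5 kcal/mol of a difference compares with 3.2 kcal/mol for a reaction energy on its own: at least double; agreement between the two settings is counted; the accuracy of the continuum model is a separate matter.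

The rule holds exactly here: the difference is the same to the tenth at both settings; the ranking is the same both times: the 4-bromophenyl member lies lower in the gas phase and in the conductor-like model of acetonitrile.

How often such an estimate holds was counted on some computed cases of the class; for further cases it may hold less often.

The gas-phase reaction energies are better taken from ωB97M-V/def2-TZVP, which on the same geometries gives +15.9 kcal/mol for the isobutyl member and +14.2 kcal/mol for the 4-bromophenyl member.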